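Look at the drawing with me: `FC(c1ccc2c(n(-c3cc(c[n:4]c3)C(C)(O)C)nc2)c1)(F)F.[Br:1][CH2:3]c1ccc(F)cc1>>c1c(C(C)(C)O)cc(-n2ncc3ccc(cc23)C(F)(F)F)c[n+:4]1[CH2:3]c1ccc(F)cc1.[Br-:1]`. On the left, N4 is a ring nitrogen with no substituent of its own, and both ring atoms beside it are carbons that bear only hydrogen. The ring's two groups, a tertiary alcohol and a bicyclic group carrying a trifluoromethyl group, sit on the next ring carbons out, one on each side. And the other partner? C3 is a methylene carbon that holds Br1 and a benzene ring with fluorine para to it. Which bonds change? N4-C3 forms and C3-Br1 breaks, and on the right N4 carries a formal positive charge beside a bromide anion. As drawn, the step is a substitution of halide by the ring nitrogen of a pyridine-type ring.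

How high is the barrier of this step? And is that one number, or several? You need terms for an answer: counting starts at the separated molecules, in gas-phase electronic energy, save where noted. Behind the coordinates and energies stands the neural network potential OrbMol v2. On those terms, this saddle point carries a 22.5 kcal/mol barrier above the separate molecules, in electronic energy. The path began from one initial conformer.

What happens when you turn to free energy? One choice sits inside it, the low modes. Treating them after Grimme gives each vibration an entropy between that of a harmonic oscillator and that of a free rotor, the softer the vibration the closer to the rotor, while zero-point energy and enthalpy stay harmonic. In free energy (low modes after Grimme, 1 atm and 298 K), the barrier from the isolated molecules lies 15.3 kcal/mol above its value in electronic energy. The same saddle point now stands at a 37.8 kcal/mol barrier above the separate molecules, in free energy.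

And what is your zero? With two partners you have two candidates: the molecules apart, or the pair they form. The electronic barrier is 9.7 kcal/mol higher from the partners' complex than from the separate molecules. This one saddle point also carries a 32.2 kcal/mol barrier above the partners' complex, in electronic energy. Its free-energy counterpart is a 33.2 kcal/mol barrier above the complex of both partners, in free energy. The potential stands in for ωB97M-V with def2-TZVPD.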